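In `Cl[c:10]1[cH:4]cc[c:3]([O:1][CH2:2][CH:6]=[CH2:7])[cH:11]1` the ether oxygen O1 sits on ring carbon C3 and carries an allyl chain running through C2 and C6 to the terminal methylene C7. Next to C3 in the ring stands C11, which bears a hydrogen, and on the other side of C11 stands C10, which bears the chlorine. The product `Cl[C:10]1=[CH:4]C=C[C:3](=[O:1])[C@H:11]1[CH2:7][CH:6]=[CH2:2]` has a carbonyl group at C3 and the allyl chain on C11.

Which bonds must change? C11-C7 forms and O1-C2 breaks. C3-O1 rises to a double bond and so does C2-C6, whereas C6-C7 drops to a single bond. The six atoms O1, C2, C6, C7, C11 and C3 make up the ring of the transition state, and the path followed is the one with the boat shape.

What would one expect from the structures alone? The forecaster reasoned that both main bond changes would pass through a single transition state, so the path should run in one stage. It reasoned that cleaving the allylic ether bond should cost less than pyramidalizing the ring carbon, so the cleavage was expected to run ahead of the bond formation. The forecaster argued that forming the dienone should be energetically costly, so the transition state was expected to be late. For the barrier, the forecaster assumed an intrinsic value for this kind of rearrangement, and it thought that the boat shape and the chlorine would each add a penalty.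

How are the quantities defined? Throughout, bond orders are Wiberg bond orders in the IAO basis, and energies are given in electronic energy at B3LYP-D3(BJ)/def2-SVP in the gas phase, unless something else is named, and a barrier is counted from the minimum at the reactant end of the path.

Where do the atoms stand at the top of the path? The calculation finds that the transition state lies at 55% of the stretch of the path in which the bonds change. There the two main bonds of the six-membered ring are worth a look side by side: 55% into the stretch of the path in which the bonds change, the electronic energy at B3LYP-D3(BJ)/def2-SVP in the gas phase stands at 36.5 kcal/mol above the minimum at the reactant end of the path; C11-C7 is 2.26 Å long (bond order 0.34), O1-C2 is 2.18 Å long (0.26).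

How high is the top? The calculation gives a 36.5 kcal/mol barrier in electronic energy above the minimum at the reactant end of the path at B3LYP-D3(BJ)/def2-SVP in the gas phase. A second functional on the same geometry gives a 44.9 kcal/mol barrier in electronic energy above the minimum at the reactant end of the path at M06-2X/def2-TZVP//B3LYP-D3(BJ)/def2-SVP in the gas phase. On the height, the blind forecast of 40.0 kcal/mol for the barrier in electronic energy above the minimum at the reactant end of the path at B3LYP-D3(BJ)/def2-SVP in the gas phase came out 3.5 kcal/mol too high.

What of the place of the transition state? On this question, the blind forecast that the transition state would be late does not hold: judged by how far the bond changes have come, the transition state is central.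

Do the two bonds change side by side? The calculation finds that O1-C2 reaches half of its change at 37% of the stretch of the path in which the bonds change, while C11-C7 reaches half of its change at 65% of that stretch. On the sequence, the blind forecast that O1-C2 would change before C11-C7 along the path holds: along the path C11-C7 lags behind O1-C2.

What remains at the product end? The thing to look at is the allyl chain on its new ring carbon and its distance from the oxygen: 98% into the stretch of the path in which the bonds change, the electronic energy at B3LYP-D3(BJ)/def2-SVP in the gas phase stands at 22.1 kcal/mol above the minimum at the reactant end of the path; C11-C7 is 1.68 Å long (bond order 0.86), O1-C2 is 2.53 Å long (0.03).

Does the path show any pause between the changes? On its shape, the blind forecast that the path would run in one stage holds: along the path the bonds change in one stage.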